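`CC/[C:9]([CH2:4]C)=[O+:6]/[O-:3]>>CC/[C:9](=[CH:4]\C)[O:6][OH:3]`

`CCOC(=O)C/[C:9]([CH2:4]C(=O)OCC)=[O+:6]/[O-:3]>>CCOC(=O)C/[C:9](=[CH:4]\C(=O)OCC)[O:6][OH:3]`

Each of the two reactions drawn here, read from left to right, is a 1,4-shift of a hydrogen from the syn alkyl group of a carbonyl oxide to its end oxygen.

Both reactions share one reacting core. C9 carries a double bond to O6, O6 is bound to O3, and the formal charges are positive on O6 and negative on O3. C4 is a carbon bound to C9, and one of its two hydrogens is H4. In both reactions the H4-O3 bond forms and the H4-C4 bond breaks in the same step, while C4-C9 rises to a double bond and C9-O6 drops to a single bond.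

The one group that is changed stands directly on C4, an atom that loses its bond to H4 and gains double-bond character. The methyl member has a methyl group there, and its reactant is a carbonyl oxide with two ethyl groups on C9. The ethoxycarbonyl member has an ester group there, bound through its carbonyl carbon, and its reactant has two ethoxycarbonylmethyl groups on C9. The second arm on C9 takes part in none of the bonds named above, and it ends in the same group as the reacting arm. Each product is a neutral vinyl hydroperoxide with the former H4 on O3 and O6 singly bound to C9. C4 keeps the varied group and one hydrogen.

Two barriers that lie 1.0 kcal/mol or less apart count as too close to call; every barrier below is an electronic energy in the gas phase; one set of geometries, from B3LYP-D3(BJ)/def2-SVP, serves both levels; either member's barrier starts from the reactant at its lowest located minimum. At B3LYP-D3(BJ)/def2-SVP one finds a barrier of 15.8 kcal/mol for the methyl member and of 11.8 kcal/mol for the ethoxycarbonyl member; the gap is 4.0 kcal/mol, and the lower barrier is the ethoxycarbonyl member's. For the methyl member the barrier at B3LYP-D3(BJ)/def2-TZVP is 17.2 kcal/mol, for the ethoxycarbonyl member it is 13.1 kcal/mol; the ethoxycarbonyl member's is the lower by 4.1 kcal/mol. Between B3LYP-D3(BJ)/def2-SVP and B3LYP-D3(BJ)/def2-TZVP the two barriers move by +1.4 kcal/mol (the methyl member) and +1.3 kcal/mol (the ethoxycarbonyl member); the ethoxycarbonyl member's barrier less the methyl member's makes a gap of -4.0 kcal/mol before the change and of -4.1 kcal/mol after, a move of 0.1 kcal/mol. With 82 pairs of 38 reactions of this class counted, the median size of a barrier's move is 1.4 kcal/mol, that of a gap's move 0.4 kcal/mol; 0.9 kcal/mol or less is the move of eight gaps in ten; among the 54 pairs with a called gap at B3LYP-D3(BJ)/def2-SVP the order is the same at B3LYP-D3(BJ)/def2-TZVP for 51, the other way round for none and too close to call for 3; this pair is one of those counted. With a further pair of the class in view, the gap at B3LYP-D3(BJ)/def2-SVP stands for the gap at B3LYP-D3(BJ)/def2-TZVP, give or take 0.9 kcal/mol in eight cases of ten; against a gap's 0.4 kcal/mol, a barrier's own median move is 1.4 kcal/mol: twice as much or more; these numbers are on the change of level alone, not on how true either level is. This pair's gap moves by 0.1 kcal/mol, within the allowance of 0.9 kcal/mol; the ethoxycarbonyl member has the lower barrier at B3LYP-D3(BJ)/def2-SVP and at B3LYP-D3(BJ)/def2-TZVP alike: the order holds.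

How often such an estimate holds was counted on some computed cases of the class; for further cases it may hold less often.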